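Notes on this one, for later. Seeing `FC(F)[C:2]1=[C:5](Cl)[C@@H:8]2CC[C@H:9]1[C:6]2=[O:3]>>[O+:3]#[C-:6].FC(F)[C:2]1=[CH:9]CC[CH:8]=[C:5]1Cl`, the forecaster thought of the carbonyl carbon C6 as a one-atom bridge spanning the bridgeheads C8 and C9.

The step drawn here, read from left to right, is a cheletropic loss of carbon monoxide from a cyclic ketone to a diene.

Reading the drawing: the six-membered carbon ring runs C2, C5, C8, two methylene carbons, C9, and C6 spans it across C8 and C9. C2 carries the difluoromethyl group and C5 carries the chlorine, and these two carbons share the one double bond of the ring. C6 also holds O3 as a ketone. Across the arrow, C8-C6 and C9-C6 break, so two bonds break and none forms. C8-C5 rises to a double bond, C2-C9 rises to a double bond, C5-C2 drops to a single bond, and C6-O3 ends as the triple bond of carbon monoxide. The six-membered ring remains as the diene `FC(F)C1=CCCC=C1Cl`, and `[C-]#[O+]` leaves.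

From these structures the forecaster reasoned that both bridge bonds would go in one event. It pictured the electrons flowing into the ring as the two bonds lengthened. The forecaster judged the two bridgeheads to be electronically similar, and it expected the two distances to stay close at the transition state. The forecaster argued that the substituents would break that likeness a little. Lone pairs on the chlorine at C5 should help as C8 joined the diene, so C8-C6 should be somewhat the longer bond. The difluoromethyl group on C2 would offer no such help at C9, so C9-C6 should stay somewhat shorter. The forecaster concluded that the stretched bonds would place the transition state about midway between the intact bridge and the separated fragments. The forecaster assumed that the bridged skeleton already had the reacting atoms in a favourable geometry, and it expected this to keep the barrier down.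

Now the calculation, geometry to begin with. Start with the bridge as drawn: the optimised structure has a C8-C6 distance of 1.55 Å at the reactant end of the path and a C9-C6 distance of 1.55 Å. Stretching that bridge, the path reaches a C8-C6 distance of 2.15 Å at the transition state; the forecast of 2.18 Å for C8-C6 came out 0.03 Å too long, which counts as a hit. The other bridge bond shows a C9-C6 distance of 2.07 Å: the forecast of 2.06 Å for C9-C6 came out 0.01 Å too short, which counts as a hit. Side by side, C8-C6 at the transition state, 2.15 Å, is longer than C9-C6, 2.07 Å.

How far have the bonds changed by this point? Bond orders are Wiberg bond orders in the IAO basis and charges are IAO charges, at B3LYP-D3(BJ)/def2-SVP. The two breaking bonds stand at a C8-C6 bond order of 0.37 at the transition state and a C9-C6 bond order of 0.41. Inside the ring, the calculation puts a C8-C5 bond order of 1.39, a C2-C9 bond order of 1.34 and a C5-C2 bond order of 1.35. The departing carbonyl has a C6-O3 bond order of 2.26. C8-C6 has made 60% of its change in bond order, and C9-C6 has made 55% of its change in bond order. The two breaking bonds have made 57% of their change in bond order on average. C8-C6 and C9-C6 are about equally far along at the transition state. The blind forecast that the transition state would be central holds: the saddle point is central. The path runs in one stage.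

Charges next, each beside its starting value. The carbonyl carbon has 0.40 e on C6 at the reactant end of the path beside 0.20 e on C6 at the transition state. At one bridgehead the calculation places -0.17 e on C8 at the reactant end of the path beside -0.13 e on C8 at the transition state. At the other bridgehead come -0.16 e on C9 at the reactant end of the path and -0.09 e on C9 at the transition state.

Energies come at the end of these notes. Unless something else is named, an energy here is an electronic energy at ωB97M-V/def2-TZVP on geometries from B3LYP-D3(BJ)/def2-SVP in the gas phase, and a barrier is counted from the reactant at its lowest located minimum. For the overall change the calculation has a reaction energy of 7.8 kcal/mol in electronic energy between the separate, relaxed molecules of the two sides at ωB97M-V/def2-TZVP//B3LYP-D3(BJ)/def2-SVP in the gas phase. The climb itself comes out as a 38.1 kcal/mol barrier in electronic energy above the reactant at its lowest located minimum at ωB97M-V/def2-TZVP//B3LYP-D3(BJ)/def2-SVP in the gas phase. The blind forecast of 28.0 kcal/mol for the barrier in electronic energy above the reactant at its lowest located minimum at ωB97M-V/def2-TZVP//B3LYP-D3(BJ)/def2-SVP in the gas phase came out 10.1 kcal/mol too low.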